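A: Take the reactant as drawn: `C[C:9](=[CH2:3])[O:4][CH2:1]/[CH:5]=[CH:8]/C1CC1`. C9 carries a methyl group, O4 and a double bond to the methylene carbon C3. O4 is joined to the methylene carbon C1, C1 is joined to C5, and C5 is double-bonded to C8. C8 bears a cyclopropyl ring, trans to C1 across that double bond.

B: Which bonds have to change?

A: C3-C8 forms and O4-C1 breaks. C9-O4 rises to a double bond, and C1-C5 rises to a double bond. C3-C9 drops to a single bond, and C5-C8 drops to a single bond. The whole step is `C[C:9](=[CH2:3])[O:4][CH2:1]/[CH:5]=[CH:8]/C1CC1>>C[C:9]([CH2:3][C@@H:8](C1CC1)[CH:5]=[CH2:1])=[O:4]`. The carbon C8 ends up carrying the cyclopropyl ring, the new vinyl group and the chain that leads to the carbonyl group at C9.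

B: Both paths make and break those same bonds, then. Where is the fork?

A: In the shape of the transition state. On each path the reacting atoms form a ring of six atoms. One path goes through a boat, the other through a chair.

B: What would one expect from the structures alone?

A: The forecaster expected that the chair path would have the lower barrier. It reasoned that the boat would enforce eclipsing and a contact between the two ends of the ring. The forecaster thought that the boat would also push the cyclopropyl group toward the oxygen end. It argued that nothing in the reactant would give the boat a reason to compete. The forecaster judged that the cyclopropyl group would widen the usual gap between the two shapes slightly. Unless something else is named, an energy here is an electronic energy at ωB97M-V/def2-TZVP on geometries from B3LYP-D3(BJ)/def2-SVP in the gas phase, and a barrier is counted from the reactant at its lowest located minimum. The blind forecast that the chair path would have the lower barrier holds: the barrier in electronic energy above the reactant at its lowest located minimum at ωB97M-V/def2-TZVP//B3LYP-D3(BJ)/def2-SVP in the gas phase on the chair path, 32.3 kcal/mol, is lower than that on the boat path, 35.5 kcal/mol. On the size of the gap, the blind forecast of 6.0 kcal/mol for the gap by which the chair path would lie below the other, both barriers taken in electronic energy above the reactant at its lowest located minimum at ωB97M-V/def2-TZVP//B3LYP-D3(BJ)/def2-SVP in the gas phase, came out 2.8 kcal/mol too large.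

B: Put the two paths side by side once more.

A: The barrier in electronic energy above the reactant at its lowest located minimum at ωB97M-V/def2-TZVP//B3LYP-D3(BJ)/def2-SVP in the gas phase of the boat path lies 3.2 kcal/mol above that of the chair path. The chair path is favoured over the boat path, of the paths computed.

B: Do the two ends of the reaction tell the paths apart?

A: The reaction energy in electronic energy between the separate, relaxed molecules of the two sides at ωB97M-V/def2-TZVP//B3LYP-D3(BJ)/def2-SVP in the gas phase on the chair path, -17.5 kcal/mol, and that on the boat path, -17.5 kcal/mol, are about the same.

B: Then turn to the transition states themselves. Where do they stand?

A: For the terms we need here, charges are IAO charges and bond orders are Wiberg bond orders in the IAO basis, at B3LYP-D3(BJ)/def2-SVP. The transition state is central in both paths. O4-C1 is further along than C3-C8 at the boat transition state, and O4-C1 is further along than C3-C8 at the chair transition state.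

B: What about the bonds and the charges on the reacting atoms, path against path?

A: The two paths are about the same in the mean share of their change in bond order that the two forming and breaking bonds have made, the charge on C3, the charge on O4, the charge on C1 and the charge on C8, all at the transition state.

B: Is there a quantity at the saddle points that does separate them?

A: The synchronicity does: the synchronicity at the boat transition state, 0.64, is smaller than that at the chair transition state, 0.71.

B: And with the functional and basis set used for the geometries?

A: There, the barrier in electronic energy above the reactant at its lowest located minimum at B3LYP-D3(BJ)/def2-SVP in the gas phase on the chair path, 26.8 kcal/mol, is lower than that on the boat path, 29.1 kcal/mol.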